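In `C/[CH:3]=[CH:2]/[CH:1]=[CH:8]\[C:7](c1ccncc1)=[C:6]=O>>C[C@H:3]1[CH:2]=[CH:1][CH:8]=[C:7](c2ccncc2)[C:6]1=O` one bond has to be made, C6-C3, and none has to break. The step drawn here, read from left to right, is a six-electron ring closure of a dienylketene to a cyclohexa-2,4-dienone. Reactant and product are isomers. On the left stands an open chain with a ketene at one end. The central ketene carbon C6 carries the oxygen, and its neighbour C7 carries a pyridine ring, attached through the ring carbon opposite the nitrogen. From C7 the chain runs through C8, C1 and C2 to C3, with double bonds at C8-C1 and C2-C3. C3 carries a methyl group and one hydrogen. On the right stands a cyclic ketone with a ring of six carbon atoms. The new bond C6-C3 closes that ring. C6-C7, C8-C1 and C2-C3 each drop to a single bond. C7-C8 and C1-C2 each rise to a double bond. C6 is now the ketone carbon, flanked by C3 and C7. C7 is a ring alkene carbon bearing the pyridine ring. C3 is now a ring carbon with four different groups, the methyl group and the hydrogen among them, and the product is drawn with one configuration at that centre. A reaction energy is the difference between the reactant and the product, each at its lowest located minimum; all energies are electronic energies in the gas phase; only the level of the energy changes: the geometries are those of B3LYP-D3(BJ)/def2-SVP. For this step the calculation gives a reaction energy of -22.7 kcal/mol at M06-2X/def2-TZVP and of -25.0 kcal/mol at ωB97M-V/def2-TZVP, a shift of -2.3 kcal/mol. Within the class, over 127 counted steps, shifts run from -3.1 kcal/mol to -1.8 kcal/mol in eight cases of ten, with a median of -2.3 kcal/mol; this step is among those counted and lies inside that span. With a further step of this class in hand, take 2.3 kcal/mol off its reaction energy at M06-2X/def2-TZVP to estimate the one at ωB97M-V/def2-TZVP, with a margin of 0.8 kcal/mol (how far the span above reaches from its median); that margin is on the change of level alone. Worked on this step, -22.7 kcal/mol less 2.3 kcal/mol makes -25.0 kcal/mol: the value at ωB97M-V/def2-TZVP, to the tenth.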